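The bonds to be made and broken carry their atom labels in `C[C:6](C[CH:4]([C:3](C)=O)[NH2:5])=[O:9]>>[H]/[N:5]=[CH:4]/C[C:6](C)([OH:9])[C:3](C)=O`. The steps classed with this one are steps that start from one molecule, taken from a public data set and computed anew; they share one pattern of bonds with it: a carbon-carbon bond forms, a hydrogen-oxygen bond forms, a carbon-carbon bond breaks, a hydrogen-nitrogen bond breaks, a carbon-nitrogen single bond becomes a double bond and a carbon-oxygen double bond becomes a single bond. Of a structure only the changing bonds, and which of them have an atom in common, decide on membership; 10 non-hydrogen atoms is the largest member's size. The reactant `C[C:6](=[O:9])C[CH:4]([NH2:5])[C:3](C)=O` is an open-chain diketone with an amino group. C4 carries N5, one hydrogen, the carbonyl carbon C3 and a methylene group. That methylene group links C4 to the other carbonyl carbon, C6, which carries a methyl group and the oxygen O9. C3 bears a methyl group and its own carbonyl oxygen, so an acetyl group stands on C4. N5 is the nitrogen of a primary amine, with two hydrogens, one of them H5. Between the acetyl carbon and the two chain carbons, C3-C6 forms and C4-C3 breaks. At the hydrogen H5, N5-H5 breaks and O9-H5 forms. C4-N5 rises to a double bond, and C6-O9 drops to a single bond. At the saddle point C3, C4, N5, H5, O9 and C6 form a ring of six atoms. The product `[H]/[N:5]=[CH:4]/C[C:6](C)([OH:9])[C:3](C)=O` is an imine with a tertiary alcohol: C6 now bears the hydroxyl oxygen O9 and the acetyl carbon C3 beside its methyl and methylene groups, C4 is an imine carbon with one hydrogen, and N5 bears one hydrogen. One level throughout, B3LYP-D3(BJ)/def2-SVP, gas phase, geometries and harmonic frequencies included; in this class one molecule passes through the saddle point; each barrier is taken from the minimum at the reactant end of the path. Zero-point energy is what a molecule's vibrations keep at absolute zero; a barrier takes in its change from starting point to saddle point. A correction of -2.2 kcal/mol leads from this step's barrier of 57.3 kcal/mol in electronic energy to 55.1 kcal/mol with zero-point energy. 53 steps counted for the class: a median correction of -3.3 kcal/mol, four in five between -4.6 kcal/mol and -1.9 kcal/mol; this step's correction lies inside that range. With only the electronic barrier of a further step in hand: take off 3.3 kcal/mol, keep 1.4 kcal/mol as margin; at least four of five counted steps lay inside. Applied here the rule yields 54.0 kcal/mol, the calculation 55.1 kcal/mol; that leaves 1.1 kcal/mol, which is inside the margin. On the same geometries the more reliable ωB97M-V/def2-TZVP gives this step an electronic barrier of 64.3 kcal/mol.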